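`CC(=O)[N-:8][N+:1](C)=[CH2:7].CO[C:9]#[CH:2]>>CO[C:9]1=[CH:2][CH2:7][N:1](C)[N:8]1C(C)=O`

`CC(=O)[N-:8][N+:1](C)=[CH2:7].C[C:9]#[CH:2]>>CC(=O)[N:8]1[N:1](C)[CH2:7][CH:2]=[C:9]1C`

The two reactions drawn here belong to one class: read from left to right, each is a 1,3-dipolar cycloaddition of an azomethine imine to an alkyne.

One change separates the two structures: the group on C9 of the alkyne is methoxy in the methoxy member, attached through its oxygen, and methyl in the methyl member, attached through its carbon. C9 gains a bond in the reaction, so the changed group sits directly on a reacting atom. The other alkyne carbon, C2, carries a hydrogen in both members, which makes both alkynes terminal.

The azomethine imine is identical in both members. Its methylene end, C7, is double-bonded to N1, which carries a methyl group and the positive formal charge. N1 is bonded to N8, which carries the negative formal charge and an acetyl group.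

Two bonds form in each member: C7-C2 and N8-C9. No bond breaks outright, but C7-N1 drops to a single bond and C2-C9 drops to a double bond.

Each product is a neutral five-membered ring with two adjacent nitrogens. The ring runs N8, N1, C7, C2, C9. The acetyl group stays on N8, the methyl group stays on N1, C7 is now a ring methylene, and the changed group stays on C9, an alkene carbon bonded to N8.

Every barrier below is computed at B3LYP-D3(BJ)/def2-SVP in the gas phase; no lower barrier is named where the two lie within 1.0 kcal/mol; both kinds of energy rest on the geometries computed at B3LYP-D3(BJ)/def2-SVP, and the harmonic frequencies are computed there too; for either member a barrier is the height above the separated molecules; the free energies are for 298.15 K, each molecule taken as an ideal gas at 1 atm; the free energy, unlike the electronic energy, counts that two separate molecules give up free motion to reach one saddle point.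

In electronic energy one finds a barrier of 5.3 kcal/mol for the methoxy member and of 8.8 kcal/mol for the methyl member: the methoxy member has the lower barrier, by 3.5 kcal/mol.

In free energy the barrier is 19.0 kcal/mol for the methoxy member and 21.7 kcal/mol for the methyl member; the methoxy member's is the lower by 2.7 kcal/mol.

The methoxy member's barrier moves by +13.7 kcal/mol from electronic energy to free energy, the methyl member's by +12.9 kcal/mol; the gap between the two, counted as the methyl member's barrier less the methoxy member's, changes from +3.5 kcal/mol to +2.7 kcal/mol, by 0.8 kcal/mol.

Taking the counted pairs of the class together, 150 pairs of 171 reactions, a single barrier moves by a median of 13.8 kcal/mol, the gap of a pair by a median of 0.6 kcal/mol, signs left aside; eight of ten gaps stay within 1.0 kcal/mol; where the gap is called in electronic energy, in 104 pairs, the order holds in free energy in 91, turns in none and is too close to call in 13; the class's count takes in this pair too.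

For a further pair of this class, carry the gap over from electronic energy to free energy unchanged and allow 1.0 kcal/mol, which covers eight cases of ten; against a gap's 0.6 kcal/mol, a barrier's own median move is 13.8 kcal/mol: twice as much or more; these numbers leave aside how near the harmonic treatment comes to the truth.

With 0.8 kcal/mol, the move of this pair's gap lies within the allowance of 1.0 kcal/mol; the pair's order holds: the methoxy member has the lower barrier in electronic energy and in free energy.

How often such an estimate holds was counted on some computed cases of the class; for further cases it may hold less often.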